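For the reaction `C[C@H](C[Si](C)(C)C)[c:1]1[n:5][s:2][c:6](=O)[o:4]1>>C[C@H](C[Si](C)(C)C)[C:1]#[N+:5][S-:2].O=[C:6]=[O:4]`, which bonds must change, and how high is the barrier of the step?

Two bonds have to be broken, C1-O4 and S2-C6, and no new bond forms. Two further bonds change their order as drawn: C1-N5, a double bond in the ring, rises to a triple bond, and C6-O4, a single bond in the ring, rises to a double bond. The reactant is a five-membered ring of C1, N5, S2, C6 and O4. C1 and C6 are its two carbons, linked through O4 by one path and through N5 and S2 by the other. Cutting C1-O4 and S2-C6 therefore divides the ring into two fragments. One fragment holds C6, O4 and the exocyclic oxygen on C6: this is carbon dioxide, `O=[C:6]=[O:4]`, with C6 between its two oxygens. The other fragment is the nitrile sulfide `C[C@@H]([C:1]#[N+:5][S-:2])C[Si](C)(C)C`, an open chain with C1 at one end, S2 at the other and N5 in the middle. It is drawn with a positive formal charge on N5 and a negative one on S2, while the reactant is drawn with no formal charges. Read in reverse, the reaction is the addition of carbon dioxide across the two ends of that chain, with O4 joining C1 and C6 joining S2. The nitrogen-sulfur bond and the exocyclic carbon-oxygen double bond stay as drawn. The side chain on C1 stays intact as well: it begins at a stereocentre bearing a hydrogen, a methyl group and a methylene group that carries the trimethylsilyl group.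

Each number in a solvent rests on single points at the gas-phase geometries, in electronic energy at B3LYP-D3(BJ)/def2-SVP, and is set against the gas phase; the barrier is counted from the minimum at the reactant end of the path; up to 0.5 kcal/mol counts as about the same. For this ring opening the calculation gives a barrier of 30.7 kcal/mol in the gas phase. C1 is the ring carbon that bears the side chain, and C6 is the ring carbon that bears the exocyclic oxygen. Acetonitrile lowers the barrier by 2.0 kcal/mol in the conductor-like model and lowers it by 2.1 kcal/mol in SMD. Toluene lowers the barrier by 1.0 kcal/mol in the conductor-like model and lowers it by 1.0 kcal/mol in SMD. In the conductor-like model the barrier comes out 1.0 kcal/mol lower in acetonitrile than in toluene. Charges are IAO charges. The labelled atoms are C1, N5, S2, C6 and O4, the five ring atoms as drawn; at them C1-O4 and S2-C6 break, C1-N5 rises to a triple bond and C6-O4 rises to a double bond. The labelled atoms bear 0.18 e less charge, whatever its sign, at the transition state than at the reactant end of the path. Of every 100 steps computed alike whose labelled atoms bear over 0.10 e less charge, signs aside, at the transition state, acetonitrile in the conductor-like model lowers the barrier in 31, leaves it about the same in 35 and raises it in 34: this step is one of the 31 with the lower barrier; in SMD acetonitrile lowers this step's barrier.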